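In `COC[CH2:2]/[CH:7]=[CH:6]\[CH:5]=[CH2:1]>>COC/[CH:2]=[CH:7]/[CH:6]=[CH:5]\[CH3:1]`, the bond H2-C1 has to be made and the bond H2-C2 has to be broken. As drawn, from left to right, this step is a [1,5]-sigmatropic hydrogen shift.

What is the starting molecule? It is an open chain with two conjugated double bonds and a methyl ether at its far end. C1 is the terminal methylene carbon, double-bonded to C5. C5 is singly bonded to C6, and C6 is double-bonded to C7. Across the double bond between C6 and C7, the chain neighbours C5 and C2 stand cis.

What sits at the two carbons that exchange the hydrogen? C2 is a saturated carbon bearing H2, one further hydrogen, C7 and a methoxymethyl group. C1 bears two hydrogens and has C5 as its sole carbon neighbour. The ether oxygen is attached to neither reacting carbon: one methylene group stands between it and C2.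

Which other bonds have to change? Four carbon-carbon bonds along the chain change their order. C2-C7 rises to a double bond, and C6-C5 rises to a double bond. C7-C6 drops to a single bond, and C5-C1 drops to a single bond. The carbon skeleton keeps its connections throughout, and the chain stays open.

What is new in the product? C1 is now a methyl carbon, with the former H2 as its third hydrogen. C2 now bears a single hydrogen beside the methoxymethyl group and belongs to a new double bond, across which the chain runs trans. The new double bond between C5 and C6 is cis.

Both barriers are electronic energies in the gas phase, counted from the reactant at its lowest located minimum, on geometries from B3LYP-D3(BJ)/def2-SVP. +0.3 kcal/mol: by so much this step's barrier moves from M06-2X/def2-TZVP, 36.8 kcal/mol, to ωB97M-V/def2-TZVP, 37.1 kcal/mol. The class's own record, 502 steps computed alike: a median move of +0.2 kcal/mol, eight of ten from -0.4 kcal/mol to +1.0 kcal/mol: this step lies inside that span. The class's median move, +0.2 kcal/mol, is small: what counts on a next step of this class computed alike is the allowance: the barrier at M06-2X/def2-TZVP with the median added came within 0.8 kcal/mol of the barrier at ωB97M-V/def2-TZVP in eight of ten or more of these steps. Held against this step: the sum, 37.0 kcal/mol, lies 0.1 kcal/mol from the barrier at ωB97M-V/def2-TZVP, 37.1 kcal/mol: inside the allowance.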